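The heavy atoms of the bonds to track are all labelled in `O[C:7]1([OH:1])CC[CH2:8]1.N=[C:4]=[NH:5]>>[H]/N=[C:4](/[NH2:5])[CH2:8]CC[C:7](O)=[O:1]`: C8-C4 and N5-H1 form, C8-C7 and O1-H1 break. A class means here the same pattern of bonds that form, break or change their order, between the same elements; its members are steps of two public data sets, computed anew.

Left side: `O[C:7]1([OH:1])CC[CH2:8]1` is cyclobutane-1,1-diol, a four-membered carbon ring with two hydroxyl groups on C7. O1 is the oxygen of one of those groups and H1 is its hydrogen. The other hydroxyl group stays on C7 and has no bond on the list of changes. C7 carries no hydrogen: its four bonds go to two oxygens and two ring carbons. C8 is a ring methylene bonded directly to C7, and the two remaining ring carbons are unlabelled methylenes.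

Partner: `N=[C:4]=[NH:5]` is the parent carbodiimide. C4 sits in the middle with a double bond to each nitrogen and carries no hydrogen. Each nitrogen carries one hydrogen. N5 is one of the two, and the other nitrogen is unlabelled and keeps its double bond to C4.

Note for later: all of this happens in the same step. C8-C7 breaks, so the four-membered ring is lost, and C8 is bound to C4 through the new C8-C4 bond. H1 is lost from O1 and ends up on N5. C7-O1 rises to a double bond, and C4-N5 drops to a single bond. At the saddle point the reacting atoms form a ring of six atoms, going round as C7, C8, C4, N5, H1, O1.

What is new in the product is an open chain: C7 is now a carboxylic acid carbon, and C4 bears C8, an amino group built on N5, and the imine nitrogen.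

Both barriers are electronic energies in the gas phase, counted from the separated molecules, on geometries from B3LYP-D3(BJ)/def2-SVP. This step's barrier reads 68.0 kcal/mol at M06-2X/def2-TZVP and 68.7 kcal/mol at ωB97M-V/def2-TZVP, a move by +0.7 kcal/mol. Among the 130 steps of its class computed alike the median move is +0.6 kcal/mol; between -0.6 kcal/mol and +1.4 kcal/mol lie eight of ten: this step lies inside that span. In eight of ten or more of these steps the class's median, added to the barrier at M06-2X/def2-TZVP, gave the barrier at ωB97M-V/def2-TZVP to within 1.2 kcal/mol: on a next step of the class computed alike allow for that much. This step's own sum, 68.6 kcal/mol, misses its barrier at ωB97M-V/def2-TZVP by 0.1 kcal/mol: within the allowance; with nothing added the two barriers lie 0.7 kcal/mol apart; this step is one of the 130 steps counted.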